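Which bonds are new in the step `F[C:2]F.O=C(C(F)(F)F)[C:7]1=[CH:4]CCC1>>O=C(C(F)(F)F)[C@@:7]12CCC[C@@H:4]1[C:2]2(F)F`, which are gone, and what stands at the reacting atoms? Two fluorine atoms sit on C2, and that carbon has no other neighbour. In the second molecule on the left, C7 bears a carbonyl carbon, which in turn carries a trifluoromethyl group, and C7 also bears a methylene of the ring; C4, its partner in the double bond, bears one hydrogen and a methylene of the ring. The step drawn here, read from left to right, is an addition of a singlet carbene to an alkene (cyclopropanation). The carbene is difluorocarbene, and the alkene is a trifluoromethyl ketone built on a cyclopentene. The molecule on the right is a single trifluoromethyl ketone with two fused rings, a three-membered ring sharing one edge with a five-membered ring. C2-C7 and C2-C4 are the two new bonds. C7-C4 drops to a single bond, and no bond is gone. C2 ends with four neighbours: its two fluorine atoms, C7 and C4. C7 has four carbon neighbours, and C4 has three carbon neighbours and its hydrogen. The product is drawn with a defined configuration at C7 and at C4.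

The energies are electronic, in the gas phase; only the level of the energy changes: the geometries are those of B3LYP-D3(BJ)/def2-SVP; each reaction energy is taken between the separate, relaxed molecules of the two sides. For this step the calculation gives a reaction energy of -52.1 kcal/mol at B3LYP-D3(BJ)/def2-SVP and of -46.6 kcal/mol at ωB97M-V/def2-TZVP; the shift is +5.5 kcal/mol. Over 134 counted steps of this class, the shift has a median of +5.1 kcal/mol, eight of ten from +3.1 kcal/mol to +5.7 kcal/mol; this step is among those counted and lies inside that span. Given a further step of the class, its reaction energy at B3LYP-D3(BJ)/def2-SVP plus 5.1 kcal/mol stands for the one at ωB97M-V/def2-TZVP, allowing 2.0 kcal/mol, as far as that span reaches from the median; it is the shift's spread that the margin measures: how near either level comes to the true value is another matter. Applied to this step, the rule turns -52.1 kcal/mol into -47.0 kcal/mol (plus 5.1 kcal/mol); the value computed at ωB97M-V/def2-TZVP is -46.6 kcal/mol, a gap of 0.4 kcal/mol, inside the margin.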